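`Clc1ccc([N:6]=[N+:3]=[N-:2])cc1.COC[CH:5]=[CH2:7]`

Which bonds have to be made and which have to be broken among N6, N3, N2, C5 and C7? Take the reaction as drawn: `Clc1ccc([N:6]=[N+:3]=[N-:2])cc1.COC[CH:5]=[CH2:7]>>COC[C@@H:5]1[N:6](c2ccc(Cl)cc2)[N:3]=[N:2][CH2:7]1`. As drawn, from left to right, this step is a 1,3-dipolar cycloaddition of an azide to an alkene.

Start with the azide, `[N-:2]=[N+:3]=[N:6]c1ccc(Cl)cc1`. What do you see? A benzene ring with a chlorine on one carbon and the azide chain on the carbon opposite, para to it. The chain runs N6, N3, N2: N6 is attached to the ring, N3 in the middle carries the formal plus charge, and N2 at the end carries the formal minus charge.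

Now the partner, `[CH2:7]=[CH:5]COC`, which is allyl methyl ether. Its double bond lies between C5 and C7. C5 bears one hydrogen and the methoxymethyl group; C7 is the methylene end, with two hydrogens.

Which atoms have to meet? Two bonds form: N6-C5 joins the nitrogen on the aryl ring to the substituted alkene carbon, and N2-C7 joins the end nitrogen to the methylene end. N6-N3 drops to a single bond, and C5-C7 drops to a single bond. And N2-N3? You find it drawn as a double bond on both sides of the arrow. Does any bond break outright? None does, as drawn: each of the changed bonds still links its two atoms in the product. Does any hydrogen shift? None does either: C5 keeps its one hydrogen, and C7 keeps its two.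

What is new in `COC[C@H:5]1[CH2:7][N:2]=[N:3][N:6]1c1ccc(Cl)cc1`, then? A ring of five atoms, three nitrogens and two carbons, with the formal charges gone. N6 now bears the chlorophenyl ring and two ring bonds, and C5, still bearing the methoxymethyl group, is a stereocentre, drawn with one configuration.

Counted from the separated molecules; in this class two molecules meet at the saddle point; all at B3LYP-D3(BJ)/def2-SVP in the gas phase, the geometries and harmonic frequencies too. Zero-point energy is what a molecule's vibrations keep at absolute zero; a barrier takes in its change from starting point to saddle point. 10.2 kcal/mol in electronic energy, 11.6 kcal/mol with zero-point energy: a correction of +1.4 kcal/mol. In the 470 reactions counted for this class the median correction is +1.1 kcal/mol, four in five from +0.9 kcal/mol to +1.4 kcal/mol. Among these reactions a correction of +1.1 kcal/mol brought the electronic barrier to the one with zero-point energy, within a margin of 0.3 kcal/mol, in at least four cases in five. Here: 11.3 kcal/mol by the sum, 11.6 kcal/mol by the calculation: 0.3 kcal/mol apart, inside the margin.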